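`[CH2:4]=[S+:3][O-:1].FC(F)(F)c1ccc([C:8]#[CH:7])cc1`

C4-C8 and O1-C7 are the bonds that have to be made in `[CH2:4]=[S+:3][O-:1].FC(F)(F)c1ccc([C:8]#[CH:7])cc1>>FC(F)(F)c1ccc([C:8]2=[CH:7][O:1][S:3][CH2:4]2)cc1`. The step drawn here, read from left to right, is a 1,3-dipolar cycloaddition of a sulfine (a thiocarbonyl oxide) to an alkyne.

Which atoms does each molecule bring to those bonds? The sulfine is a chain of three heavy atoms. C4 is a methylene carbon with two hydrogens and is double-bonded to S3. S3 carries a formal positive charge and a single bond to O1, and O1 carries a formal negative charge. The two ends of this chain, C4 and O1, are the atoms that take up the new bonds.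

What does the alkyne offer? It brings C7 and C8, joined by a triple bond. C7 is the terminal carbon and bears one hydrogen. C8 bears a benzene ring, and that ring carries a trifluoromethyl group at the position opposite to C8. The ring and its group stand outside the bonds that change.

Which end pairs with which? As drawn, the methylene carbon C4 bonds to the aryl-bearing carbon C8, and O1 bonds to the hydrogen-bearing carbon C7. The hydrogen on C7 and the two on C4 stay where they are.

What becomes of the bonds already present? C4-S3 drops to a single bond. C8-C7, a triple bond in the alkyne, is a double bond in the product. S3-O1 is drawn single on both sides. At the transition state the reacting atoms form a ring of five atoms.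

What is new in the product? It has a five-membered ring, closed by the new bonds C4-C8 and O1-C7, and S3 and O1 carry no formal charges.

On geometries from B3LYP-D3(BJ)/def2-SVP throughout: electronic energies in the gas phase, with barriers from the separated molecules. This step's barrier reads 13.0 kcal/mol at B3LYP-D3(BJ)/def2-SVP and 23.3 kcal/mol at ωB97M-V/def2-TZVP, a move by +10.3 kcal/mol. For that change the class's median is +10.6 kcal/mol over 511 steps computed alike; eight of ten lie between +9.5 kcal/mol and +11.7 kcal/mol; this step lies inside that span. What to allow for on a next step of this class computed alike: 1.1 kcal/mol around the barrier at B3LYP-D3(BJ)/def2-SVP with the class's median added, as in eight of ten or more of these steps. On this step itself 13.0 kcal/mol with the median added gives 23.6 kcal/mol, 0.3 kcal/mol from the 23.3 kcal/mol at ωB97M-V/def2-TZVP: within that allowance.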